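In `[CH:8]#[N+:4][NH-:7].C1C[C:6](=[O:5])CCO1>>C1C[C:6]2(CCO1)[NH:7][N:4]=[CH:8][O:5]2` the bonds to be made are C8-O5 and N7-C6, and no bond breaks outright. As drawn, from left to right, this step is a 1,3-dipolar cycloaddition of a nitrile imine to a carbonyl group. The nitrile imine `[CH:8]#[N+:4][NH-:7]` is a chain of three heavy atoms. C8 carries one hydrogen and is triply bonded to N4, which bears the formal positive charge. N7 is singly bonded to N4 and carries one hydrogen and the formal negative charge. These two hydrogens are the only atoms on the chain beyond its three heavy atoms. The carbonyl partner `[O:5]=[C:6]1CCOCC1` is a saturated six-membered ring with one ether oxygen. C6 is the carbonyl carbon, double-bonded to O5 and flanked by two methylene groups. Each of these leads to a further methylene group and then to the ether oxygen, which stands opposite C6. None of the bonds among these ring atoms, apart from those at the carbonyl group, changes in this step. The ends of the two partners pair up crosswise: C8 with O5, and N7 with C6. O5-C6 drops to a single bond, and C8-N4, triple as drawn in the nitrile imine, is a double bond in the product. N4-N7 is drawn as a single bond on both sides of the arrow. At the saddle point C8, N4, N7, C6 and O5 form a ring of five atoms. The product `[CH:8]1=[N:4][NH:7][C:6]2(CCOCC2)[O:5]1` holds a new five-membered ring that shares C6 with the six-membered ring, which makes C6 a spiro centre bearing O5 and N7. Its formal charges are gone, and C8 and N7 each still carry their hydrogen. The geometries come from B3LYP-D3(BJ)/def2-SVP; the barriers, electronic energies in the gas phase, count from the separated molecules. Between B3LYP/def2-SVP and B3LYP-D3(BJ)/def2-SVP this step's barrier moves by -5.5 kcal/mol: from 12.9 kcal/mol to 7.4 kcal/mol. Over 35 steps of the class, computed alike, that change has a median of -6.5 kcal/mol; its middle eight tenths run from -8.2 kcal/mol to -4.3 kcal/mol: this step lies inside that span. What to allow for on a next step of this class computed alike: 2.2 kcal/mol around the barrier at B3LYP/def2-SVP with the class's median added, as in eight of ten or more of these steps. This step's own sum, 6.4 kcal/mol, misses its barrier at B3LYP-D3(BJ)/def2-SVP by 1.0 kcal/mol: within the allowance; with nothing added the two barriers lie 5.5 kcal/mol apart; this step is itself among the 35 steps counted.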